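Take the structures as drawn, and keep them in front of you for the whole of this case: `Cl[Si:6]Cl.C1CCC([SiH3:8])C1>>Cl[SiH:6](Cl)[SiH2:8]C1CCCC1`. Look at what sits on the reacting atoms. On the left you have two molecules. Si6 carries two chlorine atoms and nothing else: two bonds in all. Si8 carries H8, two further hydrogens and a carbon of the ring. That ring is untouched by the change, and in the drawing it has five members on both sides of the arrow. Now read the right-hand side. Si6 carries its two chlorine atoms, the former H8 and Si8: four neighbours in all. Si8 keeps its ring and its two further hydrogens, and it has exchanged H8 for Si6.

Three bonds are involved, and you can read each of them off the drawing. Si6-Si8 forms. Si6-H8 forms. Si8-H8 breaks. Both new bonds go to Si6, and H8 is the atom that changes partner. The step drawn here, read from left to right, is an insertion of a silylene into the Si-H bond of a hydrosilane.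

Two conventions come with the numbers: energies are given in electronic energy at B3LYP-D3(BJ)/def2-SVP in the gas phase and a barrier is counted from the complex of the two partners, unless something else is named, and the bond orders are of Wiberg's kind, in the IAO basis. Three things are open, and we shall take them one at a time as we walk along the path: where the transition state lies, how high it stands, and how far the bonds have come there.

Take a point on the path and look at Si6, Si8 and H8. 27% of the way along the stretch of the path in which the bonds change, the electronic energy at B3LYP-D3(BJ)/def2-SVP in the gas phase lies 10.7 kcal/mol above the complex of the two partners; Si6-Si8 measures 2.78 Å (bond order 0.21), Si6-H8 measures 1.98 Å (0.23), Si8-H8 measures 1.52 Å (0.71).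

Where does the transition state lie? The transition state is reached at 68% of the stretch of the path in which the bonds change. And how high is it? The calculation finds a 22.0 kcal/mol barrier above the complex of the two partners, in electronic energy at B3LYP-D3(BJ)/def2-SVP in the gas phase. Beside it stands an 18.3 kcal/mol barrier above the complex of the two partners, in electronic energy at ωB97M-V/def2-TZVP//B3LYP-D3(BJ)/def2-SVP in the gas phase.

How far have the three bonds come at that saddle point? The three forming and breaking bonds have made 62% of their change in bond order at the transition state, on average: by that measure (under 40% early, over 60% late) it is late; where it lies on the way, in per cent of the stretch, is another measure. Along the path the bonds change in one stage.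

Now go to the far edge of the stretch and look once more at Si6-Si8, Si6-H8 and Si8-H8. 100% of the way along the stretch of the path in which the bonds change, the electronic energy at B3LYP-D3(BJ)/def2-SVP in the gas phase lies 8.8 kcal/mol above the complex of the two partners; Si6-Si8 measures 2.31 Å (bond order 0.89), Si6-H8 measures 1.53 Å (0.85), Si8-H8 measures 2.33 Å (0.05). At 100% of that stretch the path is not yet at its end: the energy there lies 37.4 kcal/mol above the minimum at the product end of the path. The calculation gives a reaction energy that comes to -28.6 kcal/mol between the minima at the two ends of the path, in electronic energy at B3LYP-D3(BJ)/def2-SVP in the gas phase.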